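`Fc1ccc([C:4]#[N+:5][O-:7])cc1.C/[CH:3]=[CH:6]/Br`

Two bonds form in either mode of this addition, and the two modes differ in which alkene carbon each end of the nitrile oxide takes. On the bromo-bearing carbon at oxygen path, C4-C3 forms and O7-C6 forms. On the bromo-bearing carbon at carbon path, C4-C6 forms and O7-C3 forms. No bond is broken outright in either case. The partners are the nitrile oxide `Fc1ccc([C:4]#[N+:5][O-:7])cc1` and the bromoalkene `C/[CH:3]=[CH:6]/Br`. C4 is the nitrile oxide carbon and carries the fluorophenyl ring; O7 is the terminal oxygen with the formal negative charge; N5 lies between them. In the alkene, C3 bears the methyl group and C6 bears the bromine.

The drawn products are `C[C@@H:3]1[C:4](c2ccc(F)cc2)=[N:5][O:7][C@H:6]1Br` for the mode that places C6 next to O7, and `C[C@@H:3]1[O:7][N:5]=[C:4](c2ccc(F)cc2)[C@H:6]1Br` for the mode that places C6 next to C4. Each contains a five-membered ring. In both, the C4-N5 triple bond of the starting material is drawn as a double bond, and the alkene double bond between C3 and C6 drops to a single bond. The reacting atoms form a ring of five atoms at each transition state.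

The case raises several questions. How far have the new bonds come at each saddle point? How is charge spread over the two alkene carbons there? How high is each barrier from the common starting point, and how do the two reaction energies compare?

A definition is needed before the bonding is discussed: by bond order is meant the Wiberg bond order in the IAO basis, by charge the IAO charge, at B3LYP-D3(BJ)/def2-SVP. On the position of the saddle points along the paths, the transition state is early in both paths. Where bromine ends up beside oxygen, C4-C3 has covered 33% of the way to its product bond order at the transition state of the bromo-bearing carbon at oxygen path, and O7-C6 has covered 21% of the way to its product bond order. In the rival orientation, C4-C6 has covered 30% of the way to its product bond order at the transition state of the bromo-bearing carbon at carbon path, and O7-C3 has covered 25% of the way to its product bond order.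

The charges come next. For the nitrile oxide termini, the two paths are about the same in the charge on C4 and the charge on O7, all at the transition state. The alkene carbons are where the two saddle points are to be set side by side. The optimised structure with C6 bound toward O7 has -0.14 e on C3 at the transition state of the bromo-bearing carbon at oxygen path and -0.18 e on C6. Its counterpart with C6 bound toward C4 has -0.23 e on C6 at the transition state of the bromo-bearing carbon at carbon path and -0.07 e on C3. These charges describe the two structures; the calculation offers no statement that ties them to an energy.

The energies require a convention: barriers are counted from the separated molecules; unless something else is named they are given in electronic energy, in the gas phase, at ωB97M-V/def2-TZVP//B3LYP-D3(BJ)/def2-SVP. As to the products, the reaction energy in electronic energy between the separate, relaxed molecules of the two sides at ωB97M-V/def2-TZVP//B3LYP-D3(BJ)/def2-SVP in the gas phase on the bromo-bearing carbon at oxygen path, -52.4 kcal/mol, and that on the bromo-bearing carbon at carbon path, -51.5 kcal/mol, are about the same. For the barriers, the calculation finds that going from the bromo-bearing carbon at oxygen path to the bromo-bearing carbon at carbon path lowers the barrier in electronic energy above the separated molecules at ωB97M-V/def2-TZVP//B3LYP-D3(BJ)/def2-SVP in the gas phase by 1.5 kcal/mol, from 15.8 kcal/mol to 14.3 kcal/mol. At the level used for the geometries themselves, the barrier in electronic energy above the separated molecules at B3LYP-D3(BJ)/def2-SVP in the gas phase on the bromo-bearing carbon at carbon path, 9.4 kcal/mol, is lower than that on the bromo-bearing carbon at oxygen path, 11.0 kcal/mol. What is established is a pair of computed gas-phase barriers for two orientations, and within that scope the bromo-bearing carbon at carbon path is favoured over the bromo-bearing carbon at oxygen path, of the paths computed.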